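`C[N:8]([Cl:6])[B-:7]1([c:4]2cccc(C(F)(F)F)c2)OCCO1`

The bonds that have to change are C4-N8, which forms, and C4-B7 and N8-Cl6, which both break, in the reaction as drawn: `C[N:8]([Cl:6])[B-:7]1([c:4]2cccc(C(F)(F)F)c2)OCCO1>>C[N:8]([B:7]1OCCO1)[c:4]1cccc(C(F)(F)F)c1.[Cl-:6]`. Read the left side atom by atom. B7 is the centre of the starting material and carries the formal negative charge. It has four neighbours: two ring oxygens, the aryl carbon C4 and the nitrogen N8. The two oxygens are tied together by a two-carbon bridge, so B7 is part of a five-membered ring, and that ring comes through to the right side unopened. C4 belongs to a benzene ring with a trifluoromethyl group meta to it. N8 carries a methyl group and Cl6 besides its bond to B7.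

On the right side N8 keeps its methyl group and its bond to B7 and has taken on C4 in place of Cl6. The aryl carbon that ends up on N8 is the same C4 that starts on B7, and the trifluoromethyl group travels with it. B7 has three neighbours on that side, the two ring oxygens and N8, and is formally neutral. Cl6 stands alone as chloride with the negative charge. The bonds to the ring oxygens and to the methyl group stay as drawn on both sides.

As drawn, from left to right, this step is a shift of carbon from boron to nitrogen with loss of chloride.

Two conventions go with every number that comes next. The setting, unless another is named: electronic energy, B3LYP-D3(BJ)/ma-def2-SVP (with p functions on hydrogen), a conductor-like polarizable continuum model of tetrahydrofuran, with a barrier measured from the minimum at the reactant end of the path; the geometries were optimised in that medium too. The bond orders are of Wiberg's kind, in the IAO basis and the charges are IAO charges.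

Begin at C4, with its old partner B7 and its new partner N8, and with Cl6 on N8: at 1% of the stretch of the path in which the bonds change, the electronic energy at B3LYP-D3(BJ)/ma-def2-SVP (with p functions on hydrogen) in a conductor-like polarizable continuum model of tetrahydrofuran is 4.4 kcal/mol above the minimum at the reactant end of the path, with C4-N8 at 2.48 Å (bond order 0.04), C4-B7 at 1.66 Å (0.82), N8-Cl6 at 1.99 Å (0.82).

Where does the transition state for the move of C4 from B7 to N8 lie? 28% of the stretch of the path in which the bonds change lies before the transition state. The three forming and breaking bonds have made 37% of their change in bond order at the transition state, on average: by that measure (under 40% early, over 60% late) it is early; where it lies on the way, in per cent of the stretch, is another measure. The path runs in one stage.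

How high is the barrier to moving C4 from B7 to N8? The calculation finds a 12.2 kcal/mol barrier at B3LYP-D3(BJ)/ma-def2-SVP (with p functions on hydrogen) in a conductor-like polarizable continuum model of tetrahydrofuran, in electronic energy, above the minimum at the reactant end of the path. Beside it stands a 22.2 kcal/mol barrier at ωB97M-V/def2-TZVP//B3LYP-D3(BJ)/ma-def2-SVP (with p functions on hydrogen) in a conductor-like polarizable continuum model of tetrahydrofuran, in electronic energy, above the minimum at the reactant end of the path.

Where do C4-N8, C4-B7 and N8-Cl6 stand toward the close of the stretch? At 97% of the stretch of the path in which the bonds change, the electronic energy at B3LYP-D3(BJ)/ma-def2-SVP (with p functions on hydrogen) in a conductor-like polarizable continuum model of tetrahydrofuran is 51.3 kcal/mol below the minimum at the reactant end of the path, with C4-N8 at 1.42 Å (bond order 1.02), C4-B7 at 2.24 Å (0.05), N8-Cl6 at 3.15 Å (0.01). From the point at 97% of that stretch the energy has 22.5 kcal/mol yet to fall to the minimum at the product end of the path. For the step as drawn, the calculation has a -73.8 kcal/mol reaction energy at B3LYP-D3(BJ)/ma-def2-SVP (with p functions on hydrogen) in a conductor-like polarizable continuum model of tetrahydrofuran, in electronic energy, between the minima at the two ends of the path. With the geometries unchanged, a better level, ωB97M-V/def2-TZVP, gives this step a reaction energy of -64.7 kcal/mol.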